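Notes on this pair: `COc1cccc(CC[S@@H+:3][SiH2-:5])c1>>COc1cccc(CC[S:3][SiH3:5])c1` and `FC(F)CC[S@@H+:3][SiH2-:5]>>FC(F)CC[S:3][SiH3:5]`.

As drawn, from left to right, either reaction is a shift of a hydrogen from sulfur to silicon in the Lewis adduct of a silylene with a single thiol molecule, the second half of the insertion into the S-H bond, computed in the gas phase.

In the 3-methoxyphenyl member and the difluoromethyl member alike, the reacting core is drawn the same way. S3 carries a formal plus charge and has three bonds: one to H3, one to Si5 and one to a methylene carbon of a two-carbon chain. Si5 carries a formal minus charge and has two hydrogens besides its bond to S3. In both reactions Si5-H3 forms and S3-H3 breaks, and H3 ends up on Si5. The one changed group sits at the far end of the two-carbon chain, on the methylene carbon two positions from S3. That puts it on neither a reacting atom nor a neighbour of one. In the 3-methoxyphenyl member the group is a benzene ring, joined to the chain through one ring carbon, with a methoxy group meta to that carbon. In the difluoromethyl member it is a single carbon bearing two fluorines and one hydrogen. Each product is a neutral silyl sulfide: S3 has two bonds, one to the chain and one to Si5, and Si5 has three hydrogens, the former H3 among them.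

The barriers are given in electronic energy, in the gas phase; the geometries come from B3LYP-D3(BJ)/def2-SVP for both levels; gaps of 1.0 kcal/mol or less are left uncalled; either member's barrier starts from the reactant at its lowest located minimum.

At M06-2X/def2-TZVP one finds a barrier of 19.5 kcal/mol for the 3-methoxyphenyl member and of 17.7 kcal/mol for the difluoromethyl member: the two lie 1.8 kcal/mol apart, and the difluoromethyl member has the lower barrier.

At ωB97M-V/def2-TZVP the barrier is 20.7 kcal/mol for the 3-methoxyphenyl member and 18.9 kcal/mol for the difluoromethyl member, a gap of 1.8 kcal/mol with the difluoromethyl member as the lower.

The barriers move by +1.2 kcal/mol for the 3-methoxyphenyl member and by +1.2 kcal/mol for the difluoromethyl member between M06-2X/def2-TZVP and ωB97M-V/def2-TZVP; the gap, the difluoromethyl member's barrier less the 3-methoxyphenyl member's, stays at -1.8 kcal/mol: unchanged to the tenth.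

With 123 pairs of 117 reactions of this class counted, a gap moves by 0.1 kcal/mol in the median where a barrier moves by 1.1 kcal/mol (sizes alone), and by 0.3 kcal/mol or less in eight pairs of ten; the order that is called at M06-2X/def2-TZVP, in 61 pairs, stands at ωB97M-V/def2-TZVP in 57, is turned round in none and is too close to call in 4; this pair is one of those counted.

As for a further pair of this class, the gap at ωB97M-V/def2-TZVP is estimated as the gap at M06-2X/def2-TZVP, plus or minus 0.3 kcal/mol in eight cases of ten; the barriers themselves move at least twice as far: 1.1 kcal/mol in the median against 0.1 kcal/mol; the 0.3 kcal/mol comes from the spread of the gaps' moves and says nothing of the error of either level.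

With 0.0 kcal/mol, the move of this pair's gap lies within the allowance of 0.3 kcal/mol; and the order stands: the lower barrier is the difluoromethyl member's at M06-2X/def2-TZVP and at ωB97M-V/def2-TZVP.

How often such an estimate holds was counted on some computed cases of the class; for further cases it may hold less often.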